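At the reactant end of the path stand the two partners of the reaction `C=C/[CH:7]=[N+:6](/C)[O-:5].C[C:9]#[C:2]C(F)F>>C=C[C@@H:7]1[N:6](C)[O:5][C:9](C)=[C:2]1C(F)F`.

As drawn, from left to right, this step is a 1,3-dipolar cycloaddition of a nitrone to an alkyne.

The nitrone `C=C/[CH:7]=[N+:6](/C)[O-:5]` is built around N6. This nitrogen carries a methyl group and a formal positive charge. O5 is bonded to it and carries the formal negative charge, and C7 is double-bonded to it. C7 also carries a vinyl group and a hydrogen. In the alkyne `C[C:9]#[C:2]C(F)F`, C2 and C9 are joined by a triple bond; C9 carries a methyl group and C2 a difluoromethyl group.

Comparing the two sides of the drawing, C7 must bond to C2, and O5 must bond to C9. These are the two bonds that form. C7-N6 drops to a single bond, and C2-C9 drops to a double bond. The drawn product `C=C[C@@H:7]1[N:6](C)[O:5][C:9](C)=[C:2]1C(F)F` holds a ring of five atoms. In it, C7 carries the vinyl group, a hydrogen, N6 and C2; N6 carries the methyl group and O5; C9 carries the other methyl group and O5; C2 carries the difluoromethyl group and stays double-bonded to C9.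

Where along the path does the transition state lie? The transition state lies at 43% of the stretch of the path in which the bonds change.

By bond order is meant the Wiberg bond order in the IAO basis, by charge the IAO charge. How far have the two forming bonds come at the transition state? The two forming bonds have made 32% of their change in bond order at the transition state, on average: by that measure (under 40% early, over 60% late) it is early; where it lies on the way, in per cent of the stretch, is another measure.

Energy is the next thing to ask about. Unless something else is named, an energy here is an electronic energy at B3LYP-D3(BJ)/def2-SVP in the gas phase, and a barrier is counted from the complex of the two partners. How high does the transition state stand? The calculation gives a barrier of 17.2 kcal/mol in electronic energy above the complex of the two partners at B3LYP-D3(BJ)/def2-SVP in the gas phase. Beside it stands a barrier of 18.0 kcal/mol in electronic energy above the complex of the two partners at ωB97M-V/def2-TZVP//B3LYP-D3(BJ)/def2-SVP in the gas phase.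

The path runs in one stage. The bonds to look at along the path are C7-C2 and O5-C9. At 51% of the stretch of the path in which the bonds change the electronic energy at B3LYP-D3(BJ)/def2-SVP in the gas phase is 16.1 kcal/mol above the complex of the two partners, with C7-C2 at 2.11 Å (bond order 0.43), O5-C9 at 1.93 Å (0.47).

C7-C2 and O5-C9 remain the bonds to read. At 96% of that stretch the energy is -22.6 kcal/mol, with C7-C2 at 1.59 Å (bond order 0.92), O5-C9 at 1.42 Å (1.00). At 96% of that stretch the path is not yet at its end: the energy there lies 14.3 kcal/mol above the minimum at the product end of the path. The computed step has a -36.9 kcal/mol reaction energy in electronic energy between the minima at the two ends of the path at B3LYP-D3(BJ)/def2-SVP in the gas phase.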